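Question: for the step `[CH:9]#[N+:7][NH-:1].C[C:6]#[C:3]c1cccc(Cl)c1>>C[c:6]1[nH:1][n:7][cH:9][c:3]1-c1cccc(Cl)c1`, how high is the barrier, how long are the two forming bonds at the transition state, and where on the path does that transition state lie?

The forecaster saw the drawn structures and the bonds that change; it saw no number of the calculation. As drawn, from left to right, this step is a 1,3-dipolar cycloaddition of a nitrile imine to an alkyne. Partner A is `[CH:9]#[N+:7][NH-:1]`, which bears N1, N7 and C9, and partner B is `C[C:6]#[C:3]c1cccc(Cl)c1`, which bears C3 and C6. In partner A, N7 stands between C9 and N1. In partner B, C6 carries the methyl group and C3 carries the chlorophenyl group. Two bonds form, C9-C3 and N1-C6. The product holds a ring of five atoms.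

The forecaster began with the forming bonds. It reasoned that C9 would be the more nucleophilic end of partner A. It thought that the aryl-bearing C3 would accommodate developing charge well. It concluded that C9-C3 would be the shorter forming bond and N1-C6 the longer one. The forecaster expected a strongly exothermic step. It reasoned that both forming bonds would be long at the transition state. An early transition state should come with those two features. For the barrier, the forecaster judged that the alkyne would be a somewhat reluctant partner. It thought that partner A would be a very reactive dipole. It concluded that these two points would set the barrier above the complex of the two partners.

Now the calculation. The optimised structure is a saddle point with a single imaginary frequency of 390i cm-1, and the reacting atoms form a ring of five atoms there. The path has a single stage.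

How long are the forming bonds at this point? The optimised structure has a C9-C3 distance of 2.31 Å at the transition state, and the forecast of 2.20 Å for C9-C3 turned out 0.11 Å too short, which counts as a hit. The partner bond on the nitrogen side stands at an N1-C6 distance of 2.41 Å. The forecast of 2.50 Å for N1-C6 turned out 0.09 Å too long, which counts as a hit. The product end of the path carries a C9-C3 distance of 1.43 Å at the product end of the path and an N1-C6 distance of 1.36 Å.

How far have the bonds come? Bond orders are Wiberg bond orders in the IAO basis and charges are IAO charges, at B3LYP-D3(BJ)/def2-SVP. The saddle point carries a C9-C3 bond order of 0.23 at the transition state and an N1-C6 bond order of 0.19. The bonds inside the partners show an N7-N1 bond order of 1.49, a C9-N7 bond order of 2.14 and a C3-C6 bond order of 2.50. Counted as progress, C9-C3 stands at 18% of its change in bond order, and N1-C6 stands at 15% of its change in bond order. On average the two forming bonds stand at 16% of their change in bond order. As to where the saddle point lies on the path, the blind forecast that the transition state would be early holds: the saddle point is early. The two forming bonds compare as follows: at the transition state, C9-C3 and N1-C6 are about equally far along, with a synchronicity of 0.94 at the transition state.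

What remains is the energy. Energies are given in electronic energy at ωB97M-V/def2-TZVP//B3LYP-D3(BJ)/def2-SVP in the gas phase and a barrier is counted from the complex of the two partners, unless something else is named. Over the whole step the calculation gives a reaction energy of -104.9 kcal/mol between the minima at the two ends of the path, in electronic energy at ωB97M-V/def2-TZVP//B3LYP-D3(BJ)/def2-SVP in the gas phase. The cost of reaching the saddle point splits between the partners, and the electronic distortion energy of partner A at B3LYP-D3(BJ)/def2-SVP in the gas phase, 11.1 kcal/mol, is larger than that of partner B, 8.5 kcal/mol. The 11.1 kcal/mol of electronic energy to distort partner A, the 8.5 kcal/mol of electronic energy to distort partner B and the electronic interaction energy of -11.4 kcal/mol between them add up to the barrier of 8.2 kcal/mol in electronic energy above the separated molecules at B3LYP-D3(BJ)/def2-SVP in the gas phase. The barrier that the question asks for comes out as a 15.0 kcal/mol barrier above the complex of the two partners, in electronic energy at ωB97M-V/def2-TZVP//B3LYP-D3(BJ)/def2-SVP in the gas phase; the blind forecast of 12.0 kcal/mol for the barrier in electronic energy above the complex of the two partners at ωB97M-V/def2-TZVP//B3LYP-D3(BJ)/def2-SVP in the gas phase turned out 3.0 kcal/mol too low.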